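In the step `O=C[C:7]1=[CH:3][C@H:2](c2ccccc2)[N:8]=[N:4][CH2:5]1>>O=C[C:7](/[CH:3]=[CH:2]\c1ccccc1)=[CH2:5].[N:8]#[N:4]`, a phenyl group and one hydrogen sit on the reacting carbon C2, a formyl group sits on C7, one hydrogen sits on C3, and C5 is a methylene carbon. The step drawn here, read from left to right, is a retro-Diels-Alder loss of dinitrogen from a 3,6-dihydropyridazine to a diene. The reactant is a single six-membered ring that holds two adjacent nitrogen atoms. N8 is bonded to C2 and N4 to C5; a double bond joins N4 to N8, and another joins C3 to C7. C2 is a stereocentre in the reactant and an alkene carbon in the product. The products are two separate molecules. One is an open-chain diene running C5, C7, C3, C2, with the formyl group on the inner carbon C7 and the phenyl group on the terminal carbon C2. The other is dinitrogen, made up of N4 and N8. The bonds C2-N8 and C5-N4 break, and no pair of atoms that is unbonded in the reactant is bonded in the products. C2-C3 rises to a double bond, drawn cis, with the phenyl group and C7 on one side. C7-C5 rises to a double bond, C3-C7 drops to a single bond, and N4-N8 rises to a triple bond. The comparison is of electronic energies in the gas phase; the two levels differ in how the energy is computed, not in the structures: the geometries are those of B3LYP-D3(BJ)/def2-SVP; by reaction energy is meant the difference between the separate, relaxed molecules of the two sides. This step's reaction energy is -30.8 kcal/mol at B3LYP-D3(BJ)/def2-SVP and -37.0 kcal/mol at B3LYP-D3(BJ)/def2-TZVP; the shift is -6.2 kcal/mol. For this class (345 counted steps), the same change of level shifts the reaction energy by -6.1 kcal/mol in the median, by -6.6 kcal/mol to -5.5 kcal/mol in eight of ten; this step is among those counted and lies inside that span. For a further step in this class, its reaction energy at B3LYP-D3(BJ)/def2-SVP less 6.1 kcal/mol stands for the one at B3LYP-D3(BJ)/def2-TZVP, give or take 0.6 kcal/mol, that span's farthest reach from its median; that margin is on the change of level alone. This step by the rule: -30.8 kcal/mol less 6.1 kcal/mol comes to -36.9 kcal/mol; at B3LYP-D3(BJ)/def2-TZVP the calculation gives -37.0 kcal/mol; the difference, 0.1 kcal/mol, is inside the margin.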